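`O=c1o[cH:6][cH:7][cH:9][cH:5]1.C1CC1[CH:8]=[CH2:4]>>O=C1O[C@@H:6]2[CH:7]=[CH:9][C@H:5]1[C@@H:8](C1CC1)[CH2:4]2`

`O=c1o[cH:6][cH:7][cH:9][cH:5]1.COC(=O)O[CH:8]=[CH2:4]>>COC(=O)O[C@H:8]1[C@@H:5]2C(=O)O[C@@H:6]([CH:7]=[CH:9]2)[CH2:4]1`

The pair shown is made of two reactions of a single class: from left to right as drawn, a Diels-Alder reaction of a 2-pyrone with an alkene each time.

The left-hand side of both the cyclopropyl member and the methoxycarbonyloxy member holds the same pyrone, whose carbons C5, C9, C7 and C6 run as a chain from the carbonyl carbon to the ring oxygen, and an alkene with C4 as its methylene end and C8 as its substituted end. The right-hand side of each is a single bicyclic lactone. It has two bonds that the left-hand side lacks, C5-C8 and C6-C4, and a ring closes through them. Every bonded pair of the left-hand side is still bonded on the right-hand side. C8-C4, C5-C9 and C7-C6 each drop to a single bond, and C9-C7 rises to a double bond. The one group changed is the substituent on C8: a cyclopropyl ring joined through one of its carbons in the cyclopropyl member, a methoxycarbonyloxy group joined through an oxygen in the methoxycarbonyloxy member. On the left-hand side this group stands on an atom of the alkene double bond. On the right-hand side it stands on C8, an atom of the new bond C5-C8, next to C5 and C4; C6, on the other new bond, is separated from C8 by C4.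

Two reaction energies within 1.0 kcal/mol of each other are too close to call; otherwise the more negative one is named as the lower; what is compared throughout is the electronic reaction energy at B3LYP-D3(BJ)/def2-SVP; either member's reaction energy is a difference between the separate, relaxed molecules of the two sides: right-hand side less left-hand side; the same structures, those optimised in the gas phase, are used in both media. The cyclopropyl member has a reaction energy of -25.6 kcal/mol in the gas phase, the methoxycarbonyloxy member one of -26.5 kcal/mol: too close to call, the difference being 0.9 kcal/mol. In a conductor-like polarizable continuum model of acetonitrile, -24.7 kcal/mol is computed as the reaction energy of the cyclopropyl member, -26.1 kcal/mol as that of the methoxycarbonyloxy member; the difference comes to 1.4 kcal/mol, and the lower value belongs to the methoxycarbonyloxy member. Subtracting the cyclopropyl member's reaction energy from the methoxycarbonyloxy member's gives the energy of a formal exchange: the methoxycarbonyloxy member's reaction forwards, the cyclopropyl member's backwards. The step from the gas phase to the conductor-like model of acetonitrile changes the reaction energy of the cyclopropyl member by +0.9 kcal/mol and that of the methoxycarbonyloxy member by +0.4 kcal/mol; with its sign, the difference is -0.9 kcal/mol before and -1.4 kcal/mol after the change, 0.5 kcal/mol apart. In this class, where 178 pairs of 125 reactions are counted, the median sizes are 1.0 kcal/mol for the shift of a reaction energy and 0.4 kcal/mol for the change of a difference; in eight pairs out of ten the change stays at 0.8 kcal/mol or less; a lower member can be named in the gas phase in 124 pairs: in the conductor-like model of acetonitrile the same member is lower in 115, the other in none, and the call is too close in 9; this pair was itself counted. If the pair is a new one of this class, carry the difference in the gas phase over unchanged; eight times out of ten the difference in the conductor-like model of acetonitrile lies within 0.8 kcal/mol of that; in 115 of the 124 ranked pairs the lower member stays the same; the 0.4 kcal/mol of a difference compares with 1.0 kcal/mol for a reaction energy on its own: at least double; whether the continuum model is right in itself, these counts do not say. This pair's own difference changes by 0.5 kcal/mol between the two settings, within the rule's 0.8 kcal/mol; no ranking can be given in the gas phase; in the conductor-like model of acetonitrile the methoxycarbonyloxy member is the lower.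

How often such an estimate holds was counted on some computed cases of the class; for further cases it may hold less often.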